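`Cc1c[o+][c-:7][n:8]1[C:3]#N`

Two bonds carry this rearrangement: C7-C3 forms and N8-C3 breaks. The starting material is `Cc1c[o+][c-:7][n:8]1[C:3]#N`, a five-membered ring holding one oxygen and one nitrogen. The carbon between them, C7, is drawn with a negative formal charge, and the ring oxygen next to it with a positive one. The ring nitrogen N8 carries a cyano group through its carbon C3. A methyl group sits on the ring carbon on the other side of N8 and takes no part in the change.

The product is `Cc1co[c:7]([C:3]#N)[n:8]1`. The ring is the same and the methyl group is where it was, but the cyano group now hangs on C7, and the formal charges are gone from the drawing. C7 and N8 are direct neighbours in the ring, so the cyano carbon only moves from one ring atom to the one next door. While it does, C3, C7 and N8 are the reacting atoms, and at the transition state they form a ring of three atoms.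

That leaves several things open for a chemist who wants to know what this shift costs. How high is the barrier? Where on the way from reactant to product does the transition state lie? Which of the two changing bonds has come further there? Does the shift pass through any resting point?

Some conventions come before the numbers. For the energies, unless something else is named, an energy here is an electronic energy at B3LYP-D3(BJ)/def2-SVP in the gas phase, and a barrier is counted from the minimum at the reactant end of the path. For the bonding, the bond orders are of Wiberg's kind, in the IAO basis and the charges are IAO charges.

Start on the reactant side and look at the gap between C3 and C7, and at how firmly N8 is holding its cyano group. In the calculation, at 24% of the stretch of the path in which the bonds change the electronic energy at B3LYP-D3(BJ)/def2-SVP in the gas phase is 35.8 kcal/mol above the minimum at the reactant end of the path, with C7-C3 at 1.88 Å (bond order 0.25), N8-C3 at 1.40 Å (0.99).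

Next comes the top of the path. On its position, the transition state comes at 48% of the stretch of the path in which the bonds change, and judged by how far the bond changes have come, the transition state is central. Comparing the two bonds at that spot, at the transition state, C7-C3 is further along than N8-C3. Each bond also has its own midpoint along the way: C7-C3 is half changed at 44% of the stretch of the path in which the bonds change, while N8-C3 is half changed at 60% of that stretch. On the matter of a resting point, the path runs in one stage.

Now the height. The computed path has a barrier in electronic energy above the minimum at the reactant end of the path at B3LYP-D3(BJ)/def2-SVP in the gas phase that comes to 42.3 kcal/mol. A single-point energy on the same geometries yields a barrier in electronic energy above the minimum at the reactant end of the path at ωB97M-V/def2-TZVP//B3LYP-D3(BJ)/def2-SVP in the gas phase that comes to 43.9 kcal/mol.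

Beyond the top, the thing to watch is the cyano carbon settling on C7, and what remains of its tie to N8. Close to the product end, at 96% of the stretch of the path in which the bonds change the electronic energy at B3LYP-D3(BJ)/def2-SVP in the gas phase is 15.8 kcal/mol above the minimum at the reactant end of the path, with C7-C3 at 1.46 Å (bond order 1.04), N8-C3 at 1.95 Å (0.11).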